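`O=C(C(F)(F)F)[C:9](C(=O)C(F)(F)F)=[S+:4][O-:6].c1coc([C:2]#[CH:1])n1`

Bonds to make: C9-C2 and O6-C1, in `O=C(C(F)(F)F)[C:9](C(=O)C(F)(F)F)=[S+:4][O-:6].c1coc([C:2]#[CH:1])n1>>O=C(C(F)(F)F)[C:9]1(C(=O)C(F)(F)F)[S:4][O:6][CH:1]=[C:2]1c1ncco1`. No bond breaks as drawn. C9-S4 drops to a single bond, and C2-C1 is drawn triple on the left and double on the right. S4-O6 is drawn single on both sides, with formal plus on S4 and formal minus on O6 in the reactant and no charges in the product.

As drawn, from left to right, this step is a 1,3-dipolar cycloaddition of a sulfine (a thiocarbonyl oxide) to an alkyne.

Reading the partners: C9 carries two carbonyl groups, each capped by a trifluoromethyl group, and is double-bonded to S4. On the other molecule, C2 carries the oxazole ring and C1 is the terminal alkyne carbon with its hydrogen. Joining C9 to C2 and O6 to C1 closes a five-membered ring of C9, S4, O6, C1 and C2 in the product.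

The saddle point and the minima on both sides were optimised at B3LYP-D3(BJ)/def2-SVP, and every other level here is a single point on those structures. How high is the barrier at each level? How far apart do the values lie?

What follows is electronic energy at B3LYP-D3(BJ)/def2-SVP in the gas phase, with each barrier counted from the separated molecules, wherever nothing else is named. The optimised saddle point carries a 5.8 kcal/mol barrier in electronic energy above the separated molecules at B3LYP-D3(BJ)/def2-SVP in the gas phase. The first single point gives a 17.5 kcal/mol barrier in electronic energy above the separated molecules at B3LYP/def2-SVP//B3LYP-D3(BJ)/def2-SVP in the gas phase. The second brings a 10.8 kcal/mol barrier in electronic energy above the separated molecules at M06-2X/6-311+G(d,p)//B3LYP-D3(BJ)/def2-SVP in the gas phase. The third comes out with a 23.4 kcal/mol barrier in electronic energy above the separated molecules at ωB97X-D/def2-TZVP//B3LYP-D3(BJ)/def2-SVP in the gas phase.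

Now the two ends of the path. The optimised minima start with a reaction energy that comes to -72.4 kcal/mol in electronic energy between the separate, relaxed molecules of the two sides at B3LYP-D3(BJ)/def2-SVP in the gas phase. Next in the same order stands a reaction energy that comes to -62.3 kcal/mol in electronic energy between the separate, relaxed molecules of the two sides at B3LYP/def2-SVP//B3LYP-D3(BJ)/def2-SVP in the gas phase. Then comes a reaction energy that comes to -72.3 kcal/mol in electronic energy between the separate, relaxed molecules of the two sides at M06-2X/6-311+G(d,p)//B3LYP-D3(BJ)/def2-SVP in the gas phase. The series closes with a reaction energy that comes to -57.2 kcal/mol in electronic energy between the separate, relaxed molecules of the two sides at ωB97X-D/def2-TZVP//B3LYP-D3(BJ)/def2-SVP in the gas phase.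

Back to the barrier: how far does each single point lie from the geometry's own level? The dispersion term has its own entry. At B3LYP-D3(BJ)/def2-SVP, in electronic energy, the D3(BJ) dispersion term lowers the barrier, counted from the separated molecules, by 11.7 kcal/mol. The remaining two go in the same order as above. With B3LYP-D3(BJ)/def2-SVP as the reference, M06-2X/6-311+G(d,p)//B3LYP-D3(BJ)/def2-SVP gives a barrier, counted from the separated molecules, that is 5.0 kcal/mol higher, in electronic energy in the gas phase. With B3LYP-D3(BJ)/def2-SVP as the reference, ωB97X-D/def2-TZVP//B3LYP-D3(BJ)/def2-SVP gives a barrier, counted from the separated molecules, that is 17.6 kcal/mol higher, in electronic energy in the gas phase.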